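What can be read off the drawing before any number is asked for? The reactant `C[C:7]#[C:1][NH:4][CH:8](N)[CH3:3]` has a triple bond between C7 and C1. C7 carries a methyl group, and C1 is bonded to the nitrogen N4. N4 bears one hydrogen and is bonded to C8. C8 in turn carries a hydrogen, an amino group and the methyl carbon C3. In the product `C[C:7](=[C-:1]/[NH+:4]=[CH:8]/N)[CH3:3]` that methyl carbon stands on C7, which now holds two methyl groups. C1 is drawn with a negative formal charge and N4 with a positive one. The bookkeeping is short: C8-C3 breaks, and C3-C7 forms. C1-C7 drops to a double bond, and C8-N4 rises to a double bond.

What would one expect from this alone? The forecaster reasoned that the methyl group must travel from one end of the chain to the other. It reasoned that the alkyne would have to bend strongly to receive the group, and that the charge-separated product should lie high in energy. The barrier was therefore expected to be very high. The forecaster judged that the transition state would be late and should look like the product. The forecaster argued that the methyl group should be set free from C8 and only afterwards reach C7. The forecaster pictured bond breaking, then a suspended methyl group, then bond making, so that the path would run in two stages.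

Two conventions have to be fixed before any of this can be tested. For the energies, unless something else is named, an energy here is an electronic energy at B3LYP-D3(BJ)/def2-SVP in the gas phase, and a barrier is counted from the minimum at the reactant end of the path. For the bonds, bond orders are Wiberg bond orders in the IAO basis.

Where does the methyl carbon stand between its two partners on the way up? In the calculation, at 25% of the stretch of the path in which the bonds change the electronic energy at B3LYP-D3(BJ)/def2-SVP in the gas phase is 61.2 kcal/mol above the minimum at the reactant end of the path, with C3-C7 at 2.39 Å (bond order 0.11), C8-C3 at 1.98 Å (0.78). The next thing to know is where the top of the path lies. The computed path has a 75.9 kcal/mol barrier in electronic energy above the minimum at the reactant end of the path at B3LYP-D3(BJ)/def2-SVP in the gas phase. On the same geometries, the second level yields an 81.4 kcal/mol barrier in electronic energy above the minimum at the reactant end of the path at ωB97M-V/def2-TZVP//B3LYP-D3(BJ)/def2-SVP in the gas phase. As to the height, the blind forecast of 58.0 kcal/mol for the barrier in electronic energy above the minimum at the reactant end of the path at B3LYP-D3(BJ)/def2-SVP in the gas phase lies 17.9 kcal/mol under the calculated value.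

How is the summit placed within the bond changes? The transition state lies at 52% of the stretch of the path in which the bonds change. The blind forecast that the transition state would be late does not hold: judged by how far the bond changes have come, the transition state is central.

What remains of the old bond, and what is there of the new one, beyond the top? The place to look is again the methyl carbon: at 75% of the stretch of the path in which the bonds change the electronic energy at B3LYP-D3(BJ)/def2-SVP in the gas phase is 66.4 kcal/mol above the minimum at the reactant end of the path, with C3-C7 at 1.93 Å (bond order 0.76), C8-C3 at 2.37 Å (0.14).

Which of the two bonds to C3 moves when? The midpoints of the two changes are what has to be known. For the new bond, C3-C7 reaches half of its change at 57% of the stretch of the path in which the bonds change. For the old bond, C8-C3 reaches half of its change at 46% of that stretch. On the sequence, the blind forecast that C8-C3 would change before C3-C7 along the path has the numbers leaning for it: they put C8-C3 ahead, though not by enough on every measure for a firm call. Concerning the profile as a whole, the forecast that the path would run in two stages does not hold: the path has a single stage.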